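`CS/[CH:1]=[CH:5]/[CH:4]=[CH2:3].COC(=O)C[CH:2]=[O:9]`

The methylthio group sits on C1, at one end of the diene `CS/[CH:1]=[CH:5]/[CH:4]=[CH2:3]`. C5 and C4 lie in the middle of the chain, and C3 is an unsubstituted methylene end. In the aldehyde `COC(=O)C[CH:2]=[O:9]`, the carbonyl carbon C2 carries a methylene that leads to the ester group, and O9 is the carbonyl oxygen. The two ends of the diene can meet the two ends of the carbonyl group in two ways. On the meta paths, C3-C2 and C1-O9 form: `CS/[CH:1]=[CH:5]/[CH:4]=[CH2:3].COC(=O)C[CH:2]=[O:9]>>COC(=O)C[C@@H:2]1[CH2:3][CH:4]=[CH:5][C@@H:1](SC)[O:9]1`. On the ortho paths, C1-C2 and C3-O9 form: `CS/[CH:1]=[CH:5]/[CH:4]=[CH2:3].COC(=O)C[CH:2]=[O:9]>>COC(=O)C[C@@H:2]1[C@@H:1](SC)[CH:5]=[CH:4][CH2:3][O:9]1`. In both, C1-C5, C3-C4 and C2-O9 drop to single bonds and C4-C5 rises to a double bond, and the reacting atoms form a ring of six atoms at the transition state. The meta product carries the methylthio group and O9 on the same carbon, C1. The ortho product carries the methylthio group on C1, directly bonded to C2 and its ester-bearing chain. Each way comes as an exo and an endo path, four in all.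

The forecaster reasoned that the sulfur would polarise the diene and make C3 its nucleophilic end, with C2 as the electrophilic end of the aldehyde. The forecaster expected that joining C3 to C2 and O9 to C1 would pair the matching ends, and that a sulfur lone pair would stabilise positive charge at C1. The forecaster expected that the ortho paths would fight this polarisation, and that they would sit well above the meta pair. The forecaster judged that a weak attraction in the endo approach would put endo meta lowest, with exo meta next. The forecaster argued that the endo ortho approach would force the chain on C2 and the methylthio group on C1 toward one another, and that exo ortho would lie below endo ortho.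

The level is ωB97M-V/def2-TZVP//B3LYP-D3(BJ)/def2-SVP in the gas phase, the energies are given in electronic energy and a barrier is counted from the separated molecules, unless something else is named. The blind forecast that the barriers would rise in the order the endo meta path, the exo meta path, the exo ortho path and the endo ortho path holds as far as the calculation tells them apart: in rising order of the barrier in electronic energy above the separated molecules at ωB97M-V/def2-TZVP//B3LYP-D3(BJ)/def2-SVP in the gas phase: the exo meta path, 17.2 kcal/mol, and the endo meta path, 17.8 kcal/mol, about the same; the exo ortho path, 23.9 kcal/mol, and the endo ortho path, 24.7 kcal/mol, about the same. The barrier in electronic energy above the separated molecules at ωB97M-V/def2-TZVP//B3LYP-D3(BJ)/def2-SVP in the gas phase of the exo meta path and that of the endo meta path lie 0.6 kcal/mol apart, which counts as about the same. The exo meta path and the endo meta path lie too close to name a winner. Across the fork, the barrier in electronic energy above the separated molecules at ωB97M-V/def2-TZVP//B3LYP-D3(BJ)/def2-SVP in the gas phase of the exo meta path lies 6.7 kcal/mol below that of the exo ortho path. The series spans a range of 7.5 kcal/mol between the lowest and the highest value of the barrier in electronic energy above the separated molecules at ωB97M-V/def2-TZVP//B3LYP-D3(BJ)/def2-SVP in the gas phase in the series.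

How far have the new bonds come at each transition state? The charges are IAO charges and the bond orders are of Wiberg's kind, in the IAO basis, at B3LYP-D3(BJ)/def2-SVP. C3-C2 has made 54% of its change in bond order at the transition state of the exo meta path, and C1-O9 has made 25% of its change in bond order. The endo counterpart has the same two bonds: C3-C2 has made 56% of its change in bond order at the transition state of the endo meta path, and C1-O9 has made 23% of its change in bond order. C3-C2 is further along than C1-O9 at the transition state of the exo meta path, and at the transition state of the endo meta path, C1-O9 is less advanced than C3-C2. The transition state of the exo meta path is early, and the transition state of the endo meta path is early. Turning to the ortho pair, C1-C2 has made 45% of its change in bond order at the transition state of the exo ortho path, and C3-O9 has made 42% of its change in bond order. Its endo member has C1-C2 has made 45% of its change in bond order at the transition state of the endo ortho path, and C3-O9 has made 42% of its change in bond order. The transition state of the exo ortho path is central, and the transition state of the endo ortho path is central.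

The carbonyl oxygen comes next. In rising order of the charge on O9 at the transition state: the endo meta path, -0.52 e, and the exo meta path, -0.52 e, about the same; the exo ortho path, -0.43 e, and the endo ortho path, -0.42 e, about the same. Does the charge on O9 at the transition state go along with the barrier? Among the four paths, in every pair that differs in both, the lower barrier in electronic energy above the separated molecules at ωB97M-V/def2-TZVP//B3LYP-D3(BJ)/def2-SVP in the gas phase goes with the more negative charge on O9 at the transition state. Now the reaction energies. In rising order of the reaction energy in electronic energy between the separate, relaxed molecules of the two sides at ωB97M-V/def2-TZVP//B3LYP-D3(BJ)/def2-SVP in the gas phase: the exo meta path, -32.4 kcal/mol; the endo ortho path, -30.1 kcal/mol, and the endo meta path, -29.7 kcal/mol, about the same; the exo ortho path, -28.0 kcal/mol. Does the reaction energy go along with the barrier here? Among the four paths, in every pair that differs in both, the lower barrier in electronic energy above the separated molecules at ωB97M-V/def2-TZVP//B3LYP-D3(BJ)/def2-SVP in the gas phase goes with the lower reaction energy between the separate, relaxed molecules of the two sides; in one further pair the barrier differs though the reaction energy does not.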